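On seeing the structures, the forecaster thought of a fragmentation through a ring of six atoms, with one hydrogen shared between two carbons at the saddle point. The reaction is `C#C/[CH:5]=[CH:1]\[C:9](C)(C)[CH2:7][CH3:6]>>C#C[CH2:5][CH:1]=[C:9](C)C.[CH2:6]=[CH2:7]`. In the reactant `C#C/[CH:5]=[CH:1]\[C:9](C)(C)[CH2:7][CH3:6]` the carbon C9 bears two methyl groups, the ethyl group made of C7 and C6, and the alkene carbon C1. The other alkene carbon, C5, bears the ethynyl group. Between reactant and products C5-H6 forms, while C6-H6 breaks and C9-C7 breaks. In the drawn structures C7-C6 rises to a double bond, C9-C1 rises to a double bond, and C1-C5 drops to a single bond. The products are `C#C[CH2:5][CH:1]=[C:9](C)C` and `[CH2:6]=[CH2:7]`. The six ring atoms are C5, C1, C9, C7, C6 and H6.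

The forecaster reasoned that a strong carbon-carbon single bond and a carbon-hydrogen bond would both have to be weakened while the new double bonds were only partly made. It reasoned that no heteroatom would help, since the hydrogen would come from an unactivated methyl group. The two methyl groups on C9 were expected to help somewhat by stabilising the developing double bond. The forecaster judged that the conjugation of alkene and alkyne would be given up in the product, so that the driving force should be small. From these reasons the forecaster inferred its value for the barrier. For the geometry, the forecaster assumed that a hydrogen between two carbons of like type should sit roughly symmetrically, and it guessed the stretch of the breaking bond to hydrogen accordingly. The carbon-carbon bond was expected to be clearly stretched at the saddle point. The forecaster concluded that both breaking bonds would be about equally advanced, so that the transition state should be a central one.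

Now the geometry of the saddle point. The calculation gives lengths of 1.46 Å for C5-H6 and 1.33 Å for C6-H6 and 2.40 Å for C9-C7 at the transition state. On the two bonds to the hydrogen: C5-H6 at the transition state, 1.46 Å, is longer than C6-H6, 1.33 Å. For the electronic picture, by bond order is meant the Wiberg bond order in the IAO basis, by charge the IAO charge, at B3LYP-D3(BJ)/def2-SVP on the data set's geometries. The calculation gives a bond order of 0.31 for C9-C7 at the transition state and a bond order of 0.51 for C6-H6, beside a bond order of 0.38 for C5-H6. Among the three bonds of the ring that change only in order, the calculation gives a bond order of 1.44 for C7-C6, a bond order of 1.53 for C9-C1 and a bond order of 1.27 for C1-C5. On how much of its change each breaking bond has made: C9-C7 stands at 68% of its change in bond order, and C6-H6 stands at 47% of its change in bond order. The two breaking bonds are thus less equally advanced than the forecaster guessed, with C9-C7 ahead. For the forming bond, C5-H6 stands at 42% of its change in bond order. As an average, the three forming and breaking bonds have made 52% of their change in bond order on average. The hydrogen in the ring carries 0.16 e on H6, between -0.37 e on C6 and -0.23 e on C5.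

The question of height comes next. For all that follows, energies are given in electronic energy at B3LYP-D3/TZVP in the gas phase, unless something else is named, and a barrier is counted from the reactant as the data set optimised it on its own. The saddle point and the energies, at B3LYP-D3/TZVP, come from the RGD1 data set, which assigned the saddle point to this reaction with a trained classifier and reports no path followed from it at a DFT level; ours, on the data set's geometries, are the bond orders and charges, at B3LYP-D3(BJ)/def2-SVP. The calculation gives a barrier of 55.6 kcal/mol in electronic energy at B3LYP-D3/TZVP in the gas phase (above the reactant as the data set optimised it on its own). Between the two sides it gives a reaction energy in electronic energy at B3LYP-D3/TZVP in the gas phase (between the molecules of the two sides, each as the data set optimised it on its own) that comes to 24.1 kcal/mol. For the back reaction it gives a reverse barrier of 31.4 kcal/mol in electronic energy at B3LYP-D3/TZVP in the gas phase (above the separate products, each as the data set optimised it on its own).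

The verdicts come item by item. On the barrier: the blind forecast of 55.0 kcal/mol for the barrier in electronic energy at B3LYP-D3/TZVP in the gas phase (above the reactant as the data set optimised it on its own) was 0.6 kcal/mol too low, which counts as a hit. On the breaking bond to hydrogen: the blind forecast of 1.38 Å for C6-H6 at the transition state was 0.05 Å too long, which counts as a hit. On the breaking carbon-carbon bond: the forecast of 2.10 Å for C9-C7 was 0.30 Å too short. On the position of the saddle point: the blind forecast that the transition state would be central holds: this is a central transition state.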